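Student: Which bonds change when this substrate meets the phthalimide oxyl, and how high does the barrier lie?

Tutor: Let us begin with the drawn structures: `c1(ccccc1)N1NC([C@H](C1)[CH2:8][c:2]1sccc1)=O.O=C1[N:5]([O:4])C(c2c1cccc2)=O>>c1(ccccc1)N1C[C@@H](C(N1)=O)[CH:8][c:2]1sccc1.c1cc2c(C([N:5]([OH:4])C2=O)=O)cc1`. On the left stands the substrate. Its methylene carbon C8 carries H8 and is joined to C2 of the thiophene ring. Beside it stands the phthalimide oxyl, with its oxygen O4 bonded to the ring nitrogen N5. On the right, the former H8 is bonded to O4, and C8 carries one hydrogen. So C8-H8 breaks and H8-O4 forms. As drawn, the step is a hydrogen atom transfer to the phthalimide N-oxyl radical.

Now picture somebody reasoning from those drawings alone. The forecaster was given the drawings, the bonds that change, the method and the questions, but no number. The forecaster reasoned that spin developing at C8 would spread into the thiophene ring. It reasoned that this would weaken the carbon-hydrogen bond to around the level of a benzylic one. The forecaster thought that the new oxygen-hydrogen bond would be of moderate strength because the oxyl radical is somewhat stabilised. The forecaster judged that the oxyl oxygen would draw some charge from the thiophene ring in the transition state. It reasoned that this polar effect would help a little. The forecaster argued that the barrier would come from a heavy-atom framework having to reorganise and from the intrinsic cost of moving the hydrogen. The forecaster pictured both partial bonds stretched by similar amounts from that balance. It reasoned that the bond to oxygen would be the shorter of the two because oxygen is the smaller atom.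

Now we can turn to the calculation. The source of the structures and energies is OrbMol v2, which is a neural network potential. The potential imitates ωB97M-V with def2-TZVPD. A small network taught on like steps at the potential's target DFT level adjusted the electronic energies and left the geometries unchanged. Counting starts at the complex of the two partners, in gas-phase electronic energy.

Let us take the energies of the step. Its two sides are related by a reaction energy of 0.6 kcal/mol between the minima at either end, with the products still together as one complex. For the question you asked, the step has a barrier that comes to 18.6 kcal/mol. The blind guess of 12.0 kcal/mol for the barrier lay 6.6 kcal/mol too low. A single arrangement and conformer of the partners was followed, and a lower one may exist.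

Next come the bonds around the moving hydrogen. On the carbon side, the computed structures show a C8-C2 length of 1.50 Å at the reactant end, C8-C2 measuring 1.45 Å in the transition state and C8-C2 measuring 1.38 Å at the product end of the path. On the oxyl side they show N5-O4 measuring 1.25 Å at the reactant end, N5-O4 measuring 1.32 Å in the transition structure and N5-O4 measuring 1.37 Å at the end of the path.

Now look at C8-H8 itself. The optimised structures have C8-H8 measuring 1.09 Å at the path's reactant end and C8-H8 measuring 1.25 Å at the saddle. The forecast of 1.31 Å for C8-H8 was 0.06 Å too long.

The partner bond on oxygen remains. Here the optimised structures have H8-O4 of length 0.98 Å at the product end and H8-O4 measuring 1.31 Å at the saddle. The guess of 1.20 Å for H8-O4 was 0.11 Å too short. Zero-point energy is left out of the electronic energies, while a hydrogen moves in this step.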